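Begin with what hangs on the reacting atoms in `[C@H]1([C@H]([C@@H](O)[C@H](n2c3ncnc(c3c(n2)[C:9](=[CH2:5])C)N)O1)O)CO.C[N:7](C)[CH2:2]>>n1c2c(c(N)nc1)c(nn2[C@@H]1O[C@@H]([C@H]([C@H]1O)O)CO)[C:9]([CH2:5][CH2:2][N:7](C)C)C`. C5 is a bare methylene end, joined by a double bond to C9. C9 carries a methyl group and a carbon of a fused ring system. That ring system is a five-membered ring with two adjacent nitrogens fused to a six-membered ring bearing an amino group, and one of the adjacent nitrogens carries a sugar ring. On the other partner, C2 is the radical carbon, bonded to N7, and N7 carries two methyl groups. The drawing shows an addition of a carbon radical at the methylene end of a vinyl arene. The C5-C2 bond forms, and C5-C9 becomes single. In the product the unpaired electron sits on C9.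

The forecaster reasoned that attack at C5 should give a tertiary radical conjugated with the ring system. The forecaster expected the nitrogen lone pair to make the attacking radical strongly nucleophilic. It judged the alkene to be electron-poor through its ring system. It reasoned that the amino group should offset this somewhat. The forecaster concluded that this polar match should ease the attack. A twist of the alkene out of the ring plane should add a small cost. Weak attraction between the partners should also help. The forecaster reasoned that trading a pi bond for a sigma bond should pay for the step. Loss of the nitrogen stabilisation of the radical should give part of that back. The new radical at C9 should recover somewhat more than that loss. Lost alkene conjugation should subtract a little.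

For all that comes next, the zero is the isolated molecules, with gas-phase electronic energy, save where noted. Both geometries and energies are those of OrbMol v2 (a neural network potential).

Bare electronic energy is the place to begin. The saddle point has a barrier of 2.6 kcal/mol in electronic energy above the isolated molecules. The blind forecast of 4.5 kcal/mol for the barrier in electronic energy above the separate molecules was 1.9 kcal/mol too high. The path began from one starting conformer.

Now the thermal terms. The treatment of low modes after Grimme gives each vibration an entropy between that of a harmonic oscillator and that of a free rotor, closer to the rotor the softer the vibration, while zero-point energy and enthalpy stay harmonic. Turning to free energy, the calculation gives a barrier of 16.5 kcal/mol in free energy (Grimme's treatment of low modes, at 298 K and 1 atm) above the separated molecules. The barrier measured from the separated molecules goes up by 13.9 kcal/mol as free energy takes the place of electronic energy.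

The same saddle point can be quoted against a second zero, where the two partners sit together. In electronic energy it shows a barrier of 10.1 kcal/mol in electronic energy above the complex of both partners. Counting from the partners' complex instead of the isolated molecules adds 7.5 kcal/mol to the electronic barrier. In free energy the figure is a barrier of 11.1 kcal/mol in free energy above the two partners' complex.

What remains is where the step leads. The step has a reaction energy of -17.4 kcal/mol in electronic energy from the first minimum to the last (a count that starts at the reactant complex). The calculation yields a reaction energy of -24.8 kcal/mol in electronic energy between the separate, relaxed molecules of both sides. The blind forecast of -24.0 kcal/mol for the reaction energy in electronic energy between the separate, relaxed molecules of the two sides proved 0.8 kcal/mol too high. The potential stands in for ωB97M-V/def2-TZVPD. To agree with DFT on steps of this kind, the energy of the separated reactants was raised by four tenths of a kcal/mol.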